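The bonds to break in `N#C[C:7]1=[C:3](C#N)[C@H:9]2[CH2:8][CH2:11][C@@H:6]1[CH:2]=[C:1]2c1ccco1>>N#C[c:7]1[c:3](C#N)[cH:9][c:1](-c2ccco2)[cH:2][cH:6]1.[CH2:8]=[CH2:11]` are C9-C8 and C6-C11; every other bond that changes already joins its two atoms in the reactant.

As drawn, from left to right, this step is a retro-Diels-Alder loss of an alkene from a bicyclooctadiene to an arene.

What is the reactant? C9 and C6 are its two bridgeheads, each bearing one hydrogen, and three two-carbon bridges link them, so that three six-membered rings share these two atoms.

What do the bridges carry? One bridge is the double bond C3-C7, with a cyano group on each of its carbons; C3 is bonded to C9 and C7 to C6. Another is the double bond C2-C1: C1 is bonded to C9 and bears a furan ring, attached through the carbon next to the furan oxygen, while C2 is bonded to C6 and bears one hydrogen. The remaining bridge is saturated: C8 stands on C9 and C11 on C6, two methylene groups with no other substituent.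

What becomes of the methylene bridge? Once C9-C8 and C6-C11 are broken, C8 and C11 are bonded only to each other. C11-C8 rises to a double bond, and the two carbons depart as ethene, `C=C`.

What is new in the other product, `N#C[c:7]1[cH:6][cH:2][c:1](-c2ccco2)[cH:9][c:3]1C#N`? The carbons C9, C3, C7, C6, C2 and C1 now form a benzene ring. C9-C3, C9-C1, C7-C6 and C6-C2 gain double-bond character, and C3-C7 and C2-C1, drawn double in the reactant, are now bonds of that ring. The cyano groups remain on the neighbouring carbons C3 and C7, the furan ring remains on C1, and C9, C2 and C6 each keep their hydrogen.

In this class one molecule passes through the saddle point; level, geometries and harmonic frequencies: B3LYP-D3(BJ)/def2-SVP, gas phase; both barriers count from the reactant at its lowest located minimum. Zero-point energy is what a molecule's vibrations keep at absolute zero; a barrier takes in its change from starting point to saddle point. In electronic energy 31.0 kcal/mol, with zero-point energy 28.1 kcal/mol: this reaction's correction comes to -2.9 kcal/mol. Over 113 counted reactions of the class: a median of -2.7 kcal/mol, -3.0 kcal/mol to -2.5 kcal/mol for four in five. A margin of 0.3 kcal/mol around the electronic barrier less 2.7 kcal/mol took in at least four in five of these reactions: keep it for a further reaction. What the median correction gives here, 28.3 kcal/mol, misses the computed 28.1 kcal/mol by 0.2 kcal/mol: inside the margin.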